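`FC(F)(F)c1cc[c:7]([S@+:4]([CH2-:8])[CH2:3][CH3:5])cc1`

Notes to self, on one sulfonium ylide step. Start at sulfur: S4 carries a formal plus charge and three carbons. These are the aryl carbon C7, the methylene carbon C8 with a formal minus charge, and C3, the methylene carbon of an ethyl group. The aryl ring has a trifluoromethyl group para to S4. C5 is the terminal methyl carbon of that ethyl group, bonded to C3, and one of its three hydrogens is named H5. C3 bears two hydrogens, and so does C8.

The step as drawn: `FC(F)(F)c1cc[c:7]([S@+:4]([CH2-:8])[CH2:3][CH3:5])cc1>>FC(F)(F)c1cc[c:7]([S:4][CH3:8])cc1.[CH2:3]=[CH2:5]`.

As drawn, from left to right, this step is an alpha',beta elimination of a free sulfonium ylide over five centres, the ylide carbon taking the beta hydrogen, giving an alkene and a sulfide.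

One molecule goes in and two come out. Two drawn bonds break and one forms. At the hydrogen, H5-C5 breaks and H5-C8 forms, which moves H5 from C5 to the carbon with the formal minus charge. At sulfur, C3-S4 breaks, and the ethyl group is lost from S4. Between the two ethyl carbons, C5-C3 rises to a double bond. What is new in the sulfide: C8 is now a methyl carbon with three hydrogens, S4 bears two carbons, C7 and C8, and both formal charges are gone. What is new in the second product: C3 and C5 are the two methylene ends of ethene.

In this class one molecule passes through the saddle point; level, geometries and harmonic frequencies: B3LYP-D3(BJ)/def2-SVP; an ideal gas, 298.15 K, 1 atm; barriers count from the reactant at its lowest located minimum.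

Three terms lead from the electronic barrier to the free energy of activation: zero-point energy, thermal enthalpy, and minus the temperature times the entropy, each as a change.

This step's barrier: 12.1 kcal/mol in electronic energy, 10.1 kcal/mol in free energy; the correction is -2.0 kcal/mol.

62 of this class's steps give a median correction of -1.9 kcal/mol; their middle four fifths span -2.4 kcal/mol to -1.3 kcal/mol; the step told here lies inside that range.

The class's lesson for a further step: electronic barrier less 1.9 kcal/mol for the barrier in free energy; a margin of 0.6 kcal/mol covered at least four in five counted steps.

Here: 10.2 kcal/mol with the median correction, 10.1 kcal/mol by the calculation: 0.1 kcal/mol apart, inside the margin. This step's electronic barrier is better taken from ωB97M-V/def2-TZVP, which on the same geometries gives 20.6 kcal/mol.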